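In the reaction `CC(=O)O[C:4]1=[CH:6][C:3](=O)[C@@H:1]1Cl>>CC(=O)O/[C:4]([CH:6]=[C:3]=O)=[CH:1]\Cl`, C1 is the saturated ring carbon, and it bears the chlorine and one hydrogen. On one side of C1 stands C3, the ring carbonyl carbon. On the other side stands C4, which carries the acetoxy group through its oxygen. The remaining ring atom is C6, which bears one hydrogen and is joined to C4 by the ring double bond. The ring holds four carbons.

As drawn, from left to right, this step is an electrocyclic ring opening of a cyclobutenone to a vinylketene.

Reading across the arrow, C3-C1 breaks, and no other bond breaks. No new bond forms between atoms that were apart. C4-C1 rises to a double bond. C3-C6 rises to a double bond, and C3 keeps its oxygen, so that C3 has double bonds to both C6 and that oxygen. C6-C4 drops to a single bond. The acetoxy group stays on C4 and the chlorine stays on C1. In the drawn product these two groups stand on the same side of the new double bond.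

The forecaster reasoned that the loss of a carbon-carbon single bond and the creation of a ketene would oppose the opening. The forecaster mistakenly pictured the chlorine turning inward during the opening, though the drawn product has it turned outward, away from the ketene. A lone-pair donor turning inward should press its filled orbital against the orbital of the breaking bond. That contact should raise the barrier. The ester oxygen should stabilise the reactant and the developing enol ester alike, and it should change the barrier only slightly. The forecaster concluded that the supposed penalty on the chlorine would lift the barrier above that of a bare ring. The forecaster expected a step close to thermoneutral or mildly uphill. A step of that kind should have a central transition state, with C3-C1 stretched and the rotation only partly complete. The forecaster assumed a single concerted event. That event should have one transition state and no intermediate.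

The path can now be followed from the reactant end. Unless something else is named, an energy here is an electronic energy at B3LYP-D3(BJ)/def2-SVP in the gas phase, and a barrier is counted from the minimum at the reactant end of the path. The bond orders are of Wiberg's kind, in the IAO basis. The atoms to watch are C3 and C1, the two carbons whose shared bond has to break, and each bond order beside a distance tells how much of that bond remains. What is the state of this bond at a point on the climb? At 24% of the stretch of the path in which the bonds change the electronic energy at B3LYP-D3(BJ)/def2-SVP in the gas phase is 11.2 kcal/mol above the minimum at the reactant end of the path, with C3-C1 at 1.70 Å (bond order 0.79).

Where does the transition state lie? The transition state comes at 62% of the stretch of the path in which the bonds change. The next question is how high this saddle point stands. The path has a barrier of 21.3 kcal/mol in electronic energy above the minimum at the reactant end of the path at B3LYP-D3(BJ)/def2-SVP in the gas phase. Beside it stands a barrier of 24.8 kcal/mol in electronic energy above the minimum at the reactant end of the path at ωB97M-V/def2-TZVP//B3LYP-D3(BJ)/def2-SVP in the gas phase. The blind forecast of 30.0 kcal/mol for the barrier in electronic energy above the minimum at the reactant end of the path at B3LYP-D3(BJ)/def2-SVP in the gas phase was 8.7 kcal/mol too high.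

Now the place of the saddle point along the path. The blind forecast that the transition state would be central holds: judged by how far the bond changes have come, the transition state is central. As for the shape of the path, the forecast that the path would run in one stage holds: the path runs in one stage.

How far apart do C3 and C1 stand on the far side of the saddle point? At 74% of the stretch of the path in which the bonds change the electronic energy at B3LYP-D3(BJ)/def2-SVP in the gas phase is 18.8 kcal/mol above the minimum at the reactant end of the path, with C3-C1 at 2.29 Å (bond order 0.21). The point at 74% of that stretch is not the path's end: its energy stands 17.8 kcal/mol above the minimum at the product end of the path. The calculation finds a reaction energy in electronic energy between the minima at the two ends of the path at B3LYP-D3(BJ)/def2-SVP in the gas phase that comes to 1.0 kcal/mol.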